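In the nitrile sulfide `Clc1ccc([C:9]#[N+:1][S-:4])cc1`, a para-chlorophenyl group sits on C9, with the chlorine opposite the point of attachment, and C9 bears no hydrogen. C9 is joined to N1 by a triple bond, and N1 is joined to S4 by a single bond. N1 carries a formal positive charge, and S4, the terminal atom of the chain, carries a formal negative charge. In acrylamide, `NC(=O)[CH:6]=[CH2:8]`, a carboxamide group with an unsubstituted amide nitrogen sits on C6, which also bears one hydrogen. C8 is the methylene end of the alkene, with two hydrogens, and a double bond joins C6 and C8. The step as drawn is `Clc1ccc([C:9]#[N+:1][S-:4])cc1.NC(=O)[CH:6]=[CH2:8]>>NC(=O)[C@@H:6]1[C:9](c2ccc(Cl)cc2)=[N:1][S:4][CH2:8]1`. The step drawn here, read from left to right, is a 1,3-dipolar cycloaddition of a nitrile sulfide to an alkene. Two bonds form. The new bond C9-C6 joins the nitrile carbon to the alkene carbon that bears the carboxamide group, and the new bond S4-C8 joins the terminal sulfur to the methylene end. C9-N1 drops to a double bond, and C6-C8 drops to a single bond. The product, `NC(=O)[C@H:6]1[CH2:8][S:4][N:1]=[C:9]1c1ccc(Cl)cc1`, is a neutral five-membered ring of one sulfur, one nitrogen and three carbons. In this ring, N1 is an imine nitrogen and S4 is a divalent sulfur, both formally neutral. C6 is a stereocentre bearing hydrogen and the carboxamide group, C8 is a ring methylene, and C9 is an imine carbon bearing the para-chlorophenyl group. Geometries from B3LYP-D3(BJ)/def2-SVP; on them electronic energies in the gas phase, barriers from the complex of the two partners. Counted from the separated molecules this step's barrier at B3LYP/def2-SVP is 8.8 kcal/mol: the two first bind to a complex 4.7 kcal/mol below them, and it is from that complex that the climb to the saddle point starts; so the barriers here count from it. The depth of the complex is no sharp number here: in a double-zeta basis close partners borrow each other's basis functions, and that lowers both the complex and the transition state by a few kcal/mol against the separated molecules. The barrier of this step: 13.5 kcal/mol at B3LYP/def2-SVP; 10.6 kcal/mol at B3LYP-D3(BJ)/def2-SVP; the move, -2.9 kcal/mol. Its class, 667 steps computed alike, has a median of -2.7 kcal/mol for that change, with eight of ten from -3.8 kcal/mol to -1.2 kcal/mol: this step lies inside that span. Add the class's median to a barrier at B3LYP/def2-SVP: in eight of ten or more of these steps the sum lay within 1.5 kcal/mol of the barrier at B3LYP-D3(BJ)/def2-SVP; on a next step of the class allow for as much. This step's own sum, 10.8 kcal/mol, misses its barrier at B3LYP-D3(BJ)/def2-SVP by 0.2 kcal/mol: within the allowance; without the median added the miss is 2.9 kcal/mol; this step is itself among the 667 steps counted.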